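`CC[N+:4](=[CH2:5])[O-:3].N#C/[CH:7]=[CH:2]\C#N>>CC[N:4]1[CH2:5][C@H:7](C#N)[C@H:2](C#N)[O:3]1`

`C1CC1[N+:4](=[CH2:5])[O-:3].N#C/[CH:7]=[CH:2]\C#N>>N#C[C@H:7]1[CH2:5][N:4](C2CC2)[O:3][C@H:2]1C#N`

Read from left to right, both reactions drawn here are of one class: each is a 1,3-dipolar cycloaddition of a nitrone to an alkene.

The single change between the two structures is the group on N4: an ethyl group in the ethyl member, a cyclopropyl group in the cyclopropyl member, each bonded to N4 through one carbon atom. One reactant in each reaction is a nitrone, with N4 formally positive, double-bonded to the methylene carbon C5 and single-bonded to O3, which is formally negative. The other reactant is one and the same alkene in both reactions, with C7 and C2 joined by the double bond and a cyano group on each of these two carbons. In both reactions two bonds form, C5-C7 and O3-C2, and no bond breaks outright. C5-N4 drops to a single bond, and C7-C2 drops to a single bond. N4, the atom that bears the changed group, takes part in neither new bond; C5 and O3, the two atoms next to it, each receive one. Each product is a saturated five-membered ring of O3, N4, C5, C7 and C2, with N4 and O3 neutral and bonded to each other. The ethyl or cyclopropyl group stays on N4, the three-membered ring of the cyclopropyl group stays intact, and the cyano groups stay on C7 and C2.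

Both levels use one set of geometries, optimised at B3LYP-D3(BJ)/def2-SVP; gaps of 1.0 kcal/mol or less are left uncalled; all barriers here are electronic energies in the gas phase; a barrier means, for both members, the height above the separated molecules. The ethyl member comes to a barrier of 5.0 kcal/mol at M06-2X/def2-TZVP, the cyclopropyl member to one of 7.1 kcal/mol; the gap is 2.1 kcal/mol, and the lower barrier is the ethyl member's. The ethyl member's barrier stands at 4.7 kcal/mol and the cyclopropyl member's at 6.3 kcal/mol at ωB97M-V/def2-TZVP; the gap is 1.6 kcal/mol, and the lower barrier is the ethyl member's. Between M06-2X/def2-TZVP and ωB97M-V/def2-TZVP the two barriers move by -0.3 kcal/mol (the ethyl member) and -0.8 kcal/mol (the cyclopropyl member); with its sign, as the cyclopropyl member's barrier less the ethyl member's, the gap reads +2.1 kcal/mol and then +1.6 kcal/mol: a move of 0.5 kcal/mol. For the 268 pairs counted in this class, which 330 reactions make up, a gap moves by 0.2 kcal/mol in the median where a barrier moves by 0.7 kcal/mol (sizes alone), and by 0.5 kcal/mol or less in eight pairs of ten; where the gap is called at M06-2X/def2-TZVP, in 170 pairs, the order holds at ωB97M-V/def2-TZVP in 159, turns in none and is too close to call in 11; the count takes in this pair too. For a further pair of this class, the gap at M06-2X/def2-TZVP stands for the gap at ωB97M-V/def2-TZVP, give or take 0.5 kcal/mol in eight cases of ten; a barrier by itself moves by 0.7 kcal/mol in the median, at least twice as far as a gap (0.2 kcal/mol); these numbers leave aside how near either level comes to the truth. The gap of this pair moves by 0.5 kcal/mol, which lies within the 0.5 kcal/mol that covers eight cases of ten; the order of the two holds, with the ethyl member the lower at M06-2X/def2-TZVP as at ωB97M-V/def2-TZVP.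

How often such an estimate holds was counted on some computed cases of the class; for further cases it may hold less often.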